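Bonds to make and break in `N#Cc1ccc(/[CH:9]=[CH:4]\[CH2:7][SiH3:2])cc1>>N#Cc1ccc([C@@H:9]([CH:4]=[CH2:7])[SiH3:2])cc1`: Si2-C9 has to form and Si2-C7 has to break. The step drawn here, read from left to right, is a 1,3-silyl shift of an allylsilane.

Now the reactant, atom by atom. It is a benzonitrile: the benzene ring carries the cyano group at one position and, para to it, a three-carbon chain that ends in silicon. C9 is the chain carbon bonded to the ring; it bears one hydrogen and is double-bonded to C4. C4 bears one hydrogen and is single-bonded to C7. C7 is a methylene carbon with two hydrogens, and it holds Si2. Si2 bears three hydrogens, so the group that changes carbon is a plain silyl group, with no carbon substituent of its own beyond C7. As drawn, the alkene is Z, with the ring and C7 on the same side of it.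

Silicon starts on C7 and has to end on C9, two carbons along the chain, with C4 between them. The carbon chain changes with it: C4-C9 drops to a single bond and C7-C4 rises to a double bond. The ring and the cyano group are drawn the same on both sides of the arrow.

What is new in the product is a terminal vinyl group, with C7 as its methylene end, and a stereocentre at C9, drawn as one enantiomer: C9 now bears the ring, one hydrogen, Si2 and C4.

On geometries from B3LYP-D3(BJ)/def2-SVP throughout: electronic energies in the gas phase, with barriers from the reactant at its lowest located minimum. 47.3 kcal/mol at B3LYP-D3(BJ)/def2-SVP, 45.9 kcal/mol at B3LYP-D3(BJ)/def2-TZVP: this step's barrier moves by -1.4 kcal/mol between the two. The class's own record, 138 steps computed alike: a median move of -1.3 kcal/mol, eight of ten from -1.6 kcal/mol to -0.9 kcal/mol: this step lies inside that span. Add the class's median to a barrier at B3LYP-D3(BJ)/def2-SVP: in eight of ten or more of these steps the sum lay within 0.4 kcal/mol of the barrier at B3LYP-D3(BJ)/def2-TZVP; on a next step of the class allow for as much. This step's own sum, 46.0 kcal/mol, misses its barrier at B3LYP-D3(BJ)/def2-TZVP by 0.1 kcal/mol: within the allowance; taken as it is, the barrier at B3LYP-D3(BJ)/def2-SVP misses that at B3LYP-D3(BJ)/def2-TZVP by 1.4 kcal/mol; this step is one of the 138 steps counted.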